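How much does the barrier of a step like this one depend on the way it is calculated, and what should I allow for on the next step of its kind?

Let us begin with the groups in the reactant, `CS[C:4](=[S:9])[O:5][C@@H:1](C)[CH2:3]CCOC(C)=O`. C1 bears a methyl group, a hydrogen and O5, and its neighbour C3 bears H3, a second hydrogen and a two-carbon chain ending in an acetate ester. O5 links C1 to C4, which also carries a methylthio group and S9, double-bonded to it as a thione sulfur. The whole step is drawn as `CS[C:4](=[S:9])[O:5][C@@H:1](C)[CH2:3]CCOC(C)=O>>CS[C:4]([SH:9])=[O:5].CC(=O)OCC/[CH:3]=[CH:1]\C`. The step drawn here, read from left to right, is a Chugaev elimination.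

Now follow the atoms. The H3-C3 bond breaks, the H3-S9 bond forms and the C1-O5 bond breaks. At the saddle point C1, O5, C4, S9, H3 and C3 form a ring of six atoms. One molecule splits into two. In the alkene `C/[CH:1]=[CH:3]\CCOC(C)=O`, C3-C1 rises to a double bond; C1 now bears the methyl group and one hydrogen, and C3 bears the chain and one hydrogen. In `CS[C:4](=[O:5])[SH:9]`, O5-C4 rises to a double bond, C4-S9 drops to a single bond, and S9 bears the former H3.

On geometries from B3LYP-D3(BJ)/def2-SVP throughout: electronic energies in the gas phase, with barriers from the reactant at its lowest located minimum. -1.5 kcal/mol: by so much this step's barrier moves from M06-2X/def2-TZVP, 43.5 kcal/mol, to ωB97M-V/def2-TZVP, 42.0 kcal/mol. For that change the class's median is -1.6 kcal/mol over 224 steps computed alike; eight of ten lie between -2.0 kcal/mol and -1.1 kcal/mol; this step lies inside that span. An estimate for a next step of the class computed alike: its barrier at M06-2X/def2-TZVP and the class's median on top, 0.5 kcal/mol either way, for the barrier at ωB97M-V/def2-TZVP; eight of ten or more of the counted steps bear that out. If nothing is added, this step's barrier at M06-2X/def2-TZVP is 1.5 kcal/mol off the one at ωB97M-V/def2-TZVP; the class's median added gives a sum of 41.9 kcal/mol, 0.1 kcal/mol away: within the allowance. This step is itself among the 224 steps counted.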